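The forecaster thought at once of a four-centre exchange between two closed-shell neutral molecules, and it reasoned that such an exchange should be intrinsically costly. The structures themselves set the frame. The reactants are `[H]/N=[N:5]/[CH:2]=C` and `N[CH:6]=[O:3]`, and the single product is `[H]/N=[N:5]/[CH:6](N)[O:3][CH:2]=C`. Between the reactant side and the product side, C6-N5 forms, O3-C2 forms and C2-N5 breaks. The C6-O3 bond, drawn double in the formamide, drops to a single bond in the product. The four reacting atoms C2, N5, C6 and O3 form a ring of four atoms at the transition state.

The forecaster argued that the ring would force the new bonds to form at poor angles for overlap. It reasoned that neither open-shell nor charge-separated character would be there to soften that demand. In the forecaster's view the amino group on the carbonyl carbon could help mildly, and the vinyl group was thought to offer some support to the departing carbon. The forecaster judged that the carbon-nitrogen bond to be cleaved should be strong because it is conjugated. The forecaster expected the barrier to lie in the range of thermal four-centre exchanges without a catalyst.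

On the balance of bonds, the forecaster reasoned that one carbon-nitrogen single bond and a carbonyl pi bond would be traded for a carbon-nitrogen and a carbon-oxygen single bond. It thought that amide stabilisation would be lost, and it expected some conjugation between oxygen and the vinyl group in return. The forecaster concluded that the two sides should lie close in energy, so that the transition state would be central. Both the breaking bond and the new carbon-oxygen bond were expected to be stretched there. The forecaster reasoned that the breaking bond should be the longer of the two because carbon-oxygen bonds are shorter when complete.

Now to what the calculation gives, geometry first. The four-membered ring at the saddle point has 1.59 Å for C6-N5 and 1.78 Å for O3-C2 and 1.77 Å for C2-N5 at the transition state. For the electronic description a convention is needed: bond orders are Wiberg bond orders in the IAO basis and charges are IAO charges, at B3LYP-D3(BJ)/def2-SVP on the data set's geometries. The calculation gives a C6-N5 bond order of 0.74 at the transition state, an O3-C2 bond order of 0.51 and a C2-N5 bond order of 0.57. The former carbonyl bond appears with a C6-O3 bond order of 1.07. On how far each bond has come: C6-N5 has made 78% of its change in bond order, and O3-C2 has made 49% of its change in bond order. For the breaking bond, C2-N5 has made 50% of its change in bond order. Across the ring, on average the three forming and breaking bonds stand at 59% of their change in bond order, and the calculation gives a synchronicity of 0.84 at the transition state. The oxygen carries a charge of -0.49 e on O3 at the transition state, and its carbon neighbour carries a charge of 0.29 e on C6.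

The energies need their convention as well: the level is B3LYP-D3/TZVP in the gas phase and the energies are given in electronic energy, unless something else is named; a barrier is counted from the separate reactants, each as the data set optimised it on its own. The energies are the RGD1 data set's own, at B3LYP-D3/TZVP; the set assigned the saddle point to this reaction with a trained classifier and reports no path followed from it at a DFT level; bond orders and charges are ours, at B3LYP-D3(BJ)/def2-SVP on the data set's geometries. For the forward direction the calculation gives a 65.9 kcal/mol barrier in electronic energy at B3LYP-D3/TZVP in the gas phase (above the separate reactants, each as the data set optimised it on its own). The two sides are separated by a reaction energy of 9.7 kcal/mol in electronic energy at B3LYP-D3/TZVP in the gas phase (between the molecules of the two sides, each as the data set optimised it on its own). At this level the product lies further above the separate reactants than the forecaster's guess of two sides close in energy suggested. For the way back the calculation gives a reverse barrier of 56.2 kcal/mol in electronic energy at B3LYP-D3/TZVP in the gas phase (above the product as the data set optimised it on its own).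

The verdicts can be taken item by item. On the height: the blind forecast of 54.0 kcal/mol for the barrier in electronic energy at B3LYP-D3/TZVP in the gas phase (above the separate reactants, each as the data set optimised it on its own) came out 11.9 kcal/mol too low. On the character of the saddle point: the blind forecast that the transition state would be central holds: this is a central transition state. On the new carbon-oxygen contact: the blind forecast of 1.95 Å for O3-C2 at the transition state came out 0.17 Å too long. On the carbon-nitrogen bond that is given up: the forecast of 2.05 Å for C2-N5 came out 0.28 Å too long.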